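`C[C:7](C)=[N+:6](c1ccccc1F)[BH3-:8]`

C7 carries two methyl groups and is double-bonded to N6, and N6 also bears boron B8 and a phenyl ring; in that ring a fluorine stands on the carbon next to the one bonded to N6. The reaction as drawn is `C[C:7](C)=[N+:6](c1ccccc1F)[BH3-:8]>>C[CH:7](C)[N:6](c1ccccc1F)[BH2:8]`. As drawn, from left to right, this step is a hydride shift from boron to carbon in the Lewis adduct of a borane and an imine. The step starts from the Lewis adduct of the borane and the imine, and the B-N bond stays; the saddle point and the path are computed here for that adduct alone, in the gas phase. In the reactant B8 holds three hydrogens, H8 among them, and has four bonds in all; it carries a formal minus charge and N6 a formal plus charge. H8 passes from B8 to C7: H8-C7 forms and B8-H8 breaks. C7-N6 drops to a single bond. In the product C7 has four neighbours, and with its two methyl groups and H8 it makes up an isopropyl group on N6. B8 ends with two hydrogens and three bonds, and B8 and N6 are both formally neutral. N6 has three single bonds, to the ring, to C7 and to B8. Every barrier is taken from the reactant at its lowest located minimum; all barriers rest on electronic energies from B3LYP-D3(BJ)/def2-SVP; no structure was relaxed in a solvent model: each such model acts on the gas-phase geometries as they are. This step has a barrier of 24.3 kcal/mol in the gas phase and one of 26.1 kcal/mol in a conductor-like polarizable continuum model of toluene, and the shift is +1.8 kcal/mol. Among the steps counted for the class, 108 in all, this change of medium moves the barrier by +1.4 kcal/mol in the median; +1.0 kcal/mol to +1.8 kcal/mol covers eight of ten steps; this step is one of the counted; it lies at the upper edge of that span. With a further step of the class in view, the estimate of the barrier in the conductor-like model of toluene is the value in the gas phase plus 1.4 kcal/mol; that estimate has a margin of 0.4 kcal/mol, the span's greatest distance from the median; such a margin leaves the continuum model's own error aside. For the step at hand, 24.3 kcal/mol plus 1.4 kcal/mol gives 25.7 kcal/mol, beside 26.1 kcal/mol computed in the conductor-like model of toluene; the two lie 0.4 kcal/mol apart, inside the margin; had nothing been added, 1.8 kcal/mol would lie between the two.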